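The bonds at stake in `C[B@@H-:1](C1OCCO1)[N+:4](C)=[CH2:6]>>C[B:1](C1OCCO1)[N:4](C)[CH3:6]` are H1-C6 and B1-H1: H1-C6 forms and B1-H1 breaks. As drawn, from left to right, this step is a hydride shift from boron to carbon in the Lewis adduct of a borane and an imine. The step starts from the Lewis adduct of the borane and the imine, and the B-N bond stays; the saddle point and the path are computed here for that adduct alone, in the gas phase.

Now look at what sits around those atoms. B1 carries H1, a methyl group and a ring carbon, and it is tied to N4. That ring has five members, two of them oxygens, and it is drawn the same on both sides of the arrow. N4 carries a methyl group of its own and is drawn with a double bond to C6, a methylene end. The formal charges are plus on N4 and minus on B1; the product side is drawn with none. In the product C6 has become a second methyl group on N4, C6-N4 drops to a single bond, and B1 is left with three neighbours. N4 stands between B1 and C6, so H1 has to go from one neighbour of N4 to the other.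

That leaves plain questions. How far has H1 moved off B1 at the transition state? How close is it to C6? Where does that point lie between the two ends, and what does it cost?

The yardsticks are B1-H1 at 1.23 Å at the reactant end of the path and H1-C6 at 1.09 Å at the product end of the path. The optimised transition state has H1-C6 at 1.89 Å and B1-H1 at 1.27 Å at the transition state. Lengths are one measure and bond orders are another. Bond orders are Wiberg bond orders in the IAO basis and charges are IAO charges, at B3LYP-D3(BJ)/def2-SVP. There the calculation has a bond order of 0.12 for H1-C6 at the transition state and a bond order of 0.74 for B1-H1. Counted against the two ends, H1-C6 has covered 12% of the way to its product bond order, and B1-H1 has covered 21% of the way to its product bond order. The two forming and breaking bonds have made 17% of their change in bond order on average. The saddle point is early, and the path runs in one stage.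

What about the two bonds around N4? The same structure has a bond order of 1.50 for C6-N4 at the transition state and a bond order of 0.66 for B1-N4.

What happens to the charge on B1 and on H1 on the way up? Next to B1 with a charge of -0.04 e at the reactant end of the path stands B1 with a charge of 0.05 e at the transition state. For H1 itself, the pair is H1 with a charge of -0.04 e at the reactant end of the path and H1 with a charge of 0.01 e at the transition state.

How high is the climb to the transition state? What follows is free energy (low modes after Grimme, 1 atm) at ωB97M-V/def2-TZVP on geometries from B3LYP-D3(BJ)/def2-SVP in the gas phase, with each barrier counted from the minimum at the reactant end of the path, wherever nothing else is named. In the calculation, with the saddle point and the minima on both sides kept as optimised at B3LYP-D3(BJ)/def2-SVP, the barrier in free energy (low modes after Grimme, 1 atm) above the minimum at the reactant end of the path in the gas phase comes to 30.5 kcal/mol at B3LYP-D3(BJ)/def2-SVP, 30.7 kcal/mol at M06-2X/6-31G(d), 29.9 kcal/mol at ωB97X-D/def2-SVP, 30.4 kcal/mol at ωB97X-D/def2-TZVP and 30.3 kcal/mol at ωB97M-V/def2-TZVP.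

What does a continuum of solvent do to that climb? Going from the gas phase to the SMD (solvation model based on density) continuum model of acetonitrile at B3LYP-D3(BJ)/def2-SVP, in electronic energy, raises the barrier, counted from the reactant at its lowest located minimum, by 1.6 kcal/mol. Going from the gas phase to the SMD (solvation model based on density) continuum model of toluene at B3LYP-D3(BJ)/def2-SVP, in electronic energy, moves the barrier, counted from the reactant at its lowest located minimum, by 0.8 kcal/mol: the two values count as about the same.

Where does the step end? The calculation closes it with a -25.6 kcal/mol reaction energy in free energy (low modes after Grimme, 1 atm) between the minima at the two ends of the path at ωB97M-V/def2-TZVP//B3LYP-D3(BJ)/def2-SVP in the gas phase.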